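At the reactant end of the path, before any bond has started to change, there are two molecules and no bond between them: `CS(=O)(=O)N=[N+]=[N-]` and `C#Cc1ccc(F)cc1`. With the reacting atoms labelled, the step as drawn runs `CS(=O)(=O)[N:9]=[N+:7]=[N-:3].Fc1ccc([C:4]#[CH:6])cc1>>CS(=O)(=O)[n:9]1[n:7][n:3][cH:6][c:4]1-c1ccc(F)cc1`.

As drawn, from left to right, this step is a 1,3-dipolar cycloaddition of an azide to an alkyne.

I read a drawing like this by walking along each partner and noting what is attached to what. The azide is a chain of three nitrogens, N9, N7 and N3. N7, in the middle, carries a formal plus charge, and N3, at the free end of the chain, carries a formal minus charge. N3 bears no other group. N9 is the substituted end: it is bonded to the sulfur of a methanesulfonyl group, and that sulfur holds two oxygens and a methyl group. So the sulfonyl group sits directly on a reacting atom.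

The alkyne is terminal. C6 bears one hydrogen and nothing else besides its triple bond to C4. C4 bears a benzene ring, and that ring has a fluorine at the para position. So the aryl group also sits directly on a reacting atom.

Next comes the question I always ask of a drawing with two unsymmetrical partners: which end goes to which end? Two new bonds form here, N9-C4 and N3-C6. The drawing thus pairs the substituted end of the azide with the substituted carbon of the alkyne, and the bare end of the azide with the carbon that bears hydrogen. As drawn, no bond breaks outright. C4-C6 starts as the triple bond of the alkyne and ends as a bond of the new ring.

The product is a five-membered ring of three nitrogens and two carbons, `CS(=O)(=O)[n:9]1[n:7][n:3][cH:6][c:4]1-c1ccc(F)cc1`. Walking round it gives N9, N7, N3, C6, C4 and back to N9. The sulfonyl group stays on N9 and the fluorophenyl group stays on C4, and these two ring atoms are neighbours, so the two groups end up side by side on the ring. C6 keeps its hydrogen and is now bonded to N3.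

A bond's progress is the share made of its change in Wiberg bond order from end to end of the path; the energies, electronic, in the gas phase, at B3LYP-D3(BJ)/def2-SVP, count from the complex of the two partners.

This step's barrier is 21.1 kcal/mol and its reaction energy -54.9 kcal/mol.

The saddle point in numbers: N9-C4 2.32 Å (bond order 0.21) and N3-C6 2.03 Å (bond order 0.38).

The 156 steps of its class, computed alike, have a median of 22% for how far the two forming bonds have come at the saddle point, and eight of ten lie between 21% and 24%; here it is 23% on the mean: this step lies at the upper edge of that span, within a point of its end.

Up to a reaction energy of -66.5 kcal/mol, their median, these steps make up the more downhill half, with saddle points at a median of 21%; the other half at 22%: within a point of each other: in this class the two halves do not part; this step is of the less downhill half.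

Beside two other classes computed alike, from the most downhill on, each with its median reaction energy and the median of how far the bonds have come at its saddle points: this step's class, 156 steps: -66.5 kcal/mol, 22%; a gas-phase four-centre addition of a single alcohol molecule across the carbonyl group of a ketene, 30 steps: -10.6 kcal/mol, 49%; an uncatalysed transfer of two hydrogens from an alcohol to a carbonyl group, 125 steps: +6.0 kcal/mol, 51%.

In this step's class the bonds have come within 2 points of the class's median in eight of ten or more of the steps: so much to allow for on a next step of the class.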